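`CS(=O)(=O)c1ccc(CNC(=O)c2c(=O)n(-c3cccc(Cl)c3)[c:7](C)[c:2](-[c:4]3[c:5]([CH3:3])no[c:6]3C)[cH:8]2)cc1`

Start with the rings. A pyridone ring carries C2, an isoxazole ring carries C4, and a plain single bond joins them in `CS(=O)(=O)c1ccc(CNC(=O)c2c(=O)n(-c3cccc(Cl)c3)[c:7](C)[c:2](-[c:4]3[c:5]([CH3:3])no[c:6]3C)[cH:8]2)cc1`, compound P. In the pyridone, C7 is bonded to the ring nitrogen, and C8 sits between C2 and the carbon holding the amide. In the isoxazole, C5 is bonded to the ring nitrogen and C6 to the ring oxygen. Of the four atoms beside the axis of compound P, C7 bears a methyl group, C8 bears a hydrogen, C5 bears a methyl group and C6 bears a methyl group. Further out, the pyridone nitrogen holds a phenyl ring with chlorine at its meta position, and the amide nitrogen leads through a methylene group to a phenyl ring with a methylsulfonyl group at its para position. The origin of both geometries and energies is the neural network potential OrbMol v2.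

Next comes `C[c:9]1ncn[c:11]([CH3:10])[c:15]1-[c:14]1[cH:12]cc(Oc2nccc3n[nH]cc23)c[c:13]1[CH3:16]`, compound Q, where a benzene ring and a pyrimidine ring meet at the bond C14-C15. On the pyrimidine side, C9 and C11 are each bonded to a ring nitrogen. Next to the axis of compound Q, C13 bears a methyl group, C12 bears a hydrogen, C9 bears a methyl group and C11 bears a methyl group. Para to C14, an ether oxygen leads to a fused pair of rings, a pyridine and a pyrazole, with the oxygen attached on the pyridine side.

Then `Cc1cccc(NC(=O)c2c(=O)c[c:23](C)[n:19](-[c:21]3[cH:17]ccc(C)[c:20]3C)[c:22]2[CH3:18])c1C`, compound R, joins a pyridone ring to a benzene ring through its ring nitrogen. Note for myself: this axis runs from nitrogen to carbon, whereas the other axes run from carbon to carbon. Around N19-C21 of compound R, C22 bears a methyl group, C23 bears a methyl group, C20 bears a methyl group and C17 bears a hydrogen. In each the step is the passage of two joined aromatic rings through one plane. In this pyridone the carbonyl sits para to N19, and the amide sits on the carbon next to C22. Its nitrogen holds a phenyl ring with a pair of neighbouring methyl groups, and the benzene ring on N19 has a second methyl group beside C20. These molecules differ in more than the groups beside the axis.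

How do these barriers rank? I sketch each passage first, keeping the passing atoms paired.

Going through the plane brings C5 of compound P past C8 and C6 past C7. In the form it leaves the twist about C4-C2 of compound P is about 60°, at the saddle point 6°, in the form it reaches about 60°. On the edge where C5 of compound P faces C8, the closest contact at the transition state is H3···H8 at 1.93 Å. The potential mimics ωB97M-V with def2-TZVPD.

On to the pyrimidine case. Going through the plane brings C13 of compound Q past C11 and C12 past C9. In the form it leaves the twist about C14-C15 of compound Q is about 90°, at the saddle point 12°, in the form it reaches about 90°. Where C13 of compound Q passes C11, the nearest approach is H16···H10 at 1.99 Å.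

Now the axis that starts at nitrogen. In the flat form of compound R C22 lines up with C17, and C23 with C20. The angle between the two ring planes of compound R moves from about 85° through 23° in the transition structure to about 85°. Where C22 of compound R passes C17, H18···H17 closes to 2.33 Å at the saddle.

Time for the energies. Numbers mean gas-phase electronic energy, measured from the starting minimum. The computation shows a barrier of 15.7 kcal/mol for compound P and a barrier of 32.4 kcal/mol for compound Q. The last passage runs through a saddle point 38.0 kcal/mol above the start for compound R. A single starting conformer stands behind each barrier. End minus start of compound P comes to 0.0 kcal/mol, and the two count as level. End minus start of compound Q comes to 0.1 kcal/mol, and the two count as level. One way over the top was located per molecule, and others may exist. End minus start of compound R comes to 0.0 kcal/mol, and the two count as level. From the lowest barrier to the highest the order is compound P, compound Q, compound R.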